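What do the drawn structures alone tell us? Partner A is `CN(C)C(=O)[CH:2]=[N+:4]=[N-:5]`, which bears C2, N4 and N5, and partner B is `[CH:9]#[C:3]C(C)=O`, which bears C3 and C9. In partner A the carbon C2 carries one hydrogen and a dimethylamide group, and it is joined through N4 to the end nitrogen N5. In partner B the carbon C3 carries an acetyl group, while C9 has only a hydrogen. The product `CC(=O)[C:3]1=[CH:9][N:5]=[N:4][C@@H:2]1C(=O)N(C)C` is a ring of five atoms. To get there, C2-C3 forms and N5-C9 forms. The two carbons that bear carbonyl groups therefore become neighbours in the ring.

What would one expect from this, with no number at hand? The forecaster reasoned that C2 should be the nucleophilic end of partner A. It reasoned that the acetyl group should make C9 the electrophilic carbon of partner B, so that C2 would normally go there. The forecaster judged the orientation asked about to be the electronically poorer one, and it expected the two substituted carbons to get in each other's way. It thought that the amide group would pull down the highest occupied orbital of partner A as well. The forecaster concluded that the barrier should be high for a cycloaddition of this kind. On the sequence, the forecaster argued that C2 would be the better nucleophile and that C3 adjoins the carbonyl group, so it expected the carbon-carbon contact to be the tighter and further advanced of the two, with the nitrogen-carbon contact trailing.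

What has to be known next is the geometry at the saddle point, where the reacting atoms form a ring of five atoms. The optimised structure shows 2.25 Å for C2-C3 and 2.14 Å for N5-C9 at the transition state. For the carbon-carbon distance, the forecast of 2.22 Å for C2-C3 was 0.03 Å too short, which counts as a hit. The forecast of 2.50 Å for N5-C9 was 0.36 Å too long.

Distances between different elements are awkward to set side by side. How far has each bond come by its own scale? A convention is needed here: bond orders are Wiberg bond orders in the IAO basis and charges are IAO charges, at B3LYP-D3(BJ)/def2-SVP. On that scale C2-C3 has made 29% of its change in bond order at the transition state, and N5-C9 has made 31% of its change in bond order. Followed over the whole course, along the path C2-C3 and N5-C9 change together. As to which bond is further, the blind forecast that C2-C3 would be further along than N5-C9 at the transition state does not hold: at the transition state, N5-C9 and C2-C3 are about equally far along.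

Which partner gives electrons? In the calculation partner A has given up 0.12 e of charge at the transition state.

Only now the height. One more convention: unless something else is named, an energy here is a free energy (low modes after Grimme, 1 atm) at PBE0-D3(BJ)/def2-TZVP on geometries from B3LYP-D3(BJ)/def2-SVP in the gas phase, and a barrier is counted from the complex of the two partners. The climb comes out as a barrier in free energy (low modes after Grimme, 1 atm) above the complex of the two partners at PBE0-D3(BJ)/def2-TZVP//B3LYP-D3(BJ)/def2-SVP in the gas phase that comes to 19.5 kcal/mol. Set against that number, the blind forecast of 27.0 kcal/mol for the barrier in free energy (low modes after Grimme, 1 atm) above the complex of the two partners at PBE0-D3(BJ)/def2-TZVP//B3LYP-D3(BJ)/def2-SVP in the gas phase was 7.5 kcal/mol too high.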